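`N#[C:2][CH:3](N)[CH:8](N)[NH2:5]`

A cyano group and an amino group sit on C3 of the reactant, and the neighbouring C8 bears two amino groups, one of them N5: `N#[C:2][CH:3](N)[CH:8](N)[NH2:5]>>N/[CH:3]=[CH:8]/N.N#[C:2][NH2:5]`. In this step a carbon-nitrogen bond forms, a carbon-carbon bond breaks, a carbon-nitrogen bond breaks and a carbon-carbon single bond becomes a double bond; the steps of its class, steps that start from one molecule, taken from two public data sets and computed anew, all share this pattern of bonds between the same elements. Membership goes by the changing bonds and by which of them share an atom, not by what else the molecule bears; the largest member has 10 non-hydrogen atoms. The reactant is an open chain of three carbons, C2, C3 and C8, with C2 as the carbon of the cyano group. C3 and C8 each carry one hydrogen, and each is a saturated carbon bonded to nitrogen. N5 stands two bonds from C3 and three bonds from C2. Across the step the N5-C2 bond forms, the C3-C2 bond breaks and the C8-N5 bond breaks, while C8-C3 rises to a double bond. At the saddle point the reacting atoms C2, C3, C8 and N5 form a ring of four atoms. The one reactant molecule gives two product molecules. Cyanamide now has N5 on C2, and the other product is an alkene whose C3 and C8 each bear one hydrogen and one amino group, with the two amino groups drawn trans across the new double bond. On geometries from B3LYP-D3(BJ)/def2-SVP throughout: electronic energies in the gas phase, with barriers from the minimum at the reactant end of the path. At M06-2X/def2-TZVP this step's barrier is 64.8 kcal/mol, at ωB97M-V/def2-TZVP 63.3 kcal/mol: a move by -1.5 kcal/mol. The class's own record, 419 steps computed alike: a median move of +0.1 kcal/mol, eight of ten from -1.2 kcal/mol to +1.2 kcal/mol: this step lies under the lower end of that span. In the median the class hardly moves, by +0.1 kcal/mol: what matters is the allowance; for a next step of this class computed alike, add the class's median to its barrier at M06-2X/def2-TZVP and allow 1.3 kcal/mol either way for the barrier at ωB97M-V/def2-TZVP: the sum lay that near in eight of ten or more of the steps counted. Taken as it is, this step's barrier at M06-2X/def2-TZVP misses the one at ωB97M-V/def2-TZVP by 1.5 kcal/mol; with the median added the sum reads 64.9 kcal/mol and misses by 1.6 kcal/mol: outside the allowance; on this step the median added makes the miss larger, not smaller. This step belongs to the 419 steps counted.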